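`C=C1C[O:9][C:4](=O)[O:6][C:3]1=C`

The bonds of this step change in a ring of four reacting atoms at the saddle point: C3, O6, C4 and O9. The reaction as drawn is `C=C1C[O:9][C:4](=O)[O:6][C:3]1=C>>C=C1C[O:9][C:3]1=C.O=[C:4]=[O:6]`. A class here gathers steps in which the same bonds change; in this step a carbon-oxygen bond forms, two carbon-oxygen bonds break and a carbon-oxygen single bond becomes a double bond; its fellow members are steps that start from one molecule, from two public data sets, recomputed here. The sorting looks at the changing bonds and at which of them share an atom, at nothing beyond in the molecule; the members hold up to 10 non-hydrogen atoms.

What is the reactant? It is a neutral six-membered cyclic carbonate with two exocyclic methylene groups on neighbouring ring carbons. C4 is the carbonyl carbon: it bears a doubly bonded oxygen and has single bonds to O6 and O9. O6 joins C4 to C3. C3 bears one of the exocyclic methylene groups and is bonded to the ring carbon that bears the other. O9 joins C4 to the ring methylene group, and that group is bonded to the same ring carbon.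

Which bonds change? Two bonds break: C3-O6 and C4-O9. One bond forms: C3-O9. C4-O6 rises to a double bond.

What is new in the products? The one molecule has become two. C3-O9 closes a four-membered ring of C3, O9, the ring methylene group and the carbon next to C3, an oxetane with two exocyclic methylene groups. C3 now bears O9 in the place of O6. C4 now stands in carbon dioxide, doubly bonded to O6 and to its carbonyl oxygen.

In this class one molecule passes through the saddle point; its barriers here are measured from the minimum at the reactant end of the path, at B3LYP-D3(BJ)/def2-SVP, on that level's own geometries and harmonic frequencies, the gas ideal at 1 atm, 298.15 K. To the electronic barrier are added the changes in zero-point energy and thermal enthalpy and the entropy term, which is minus the temperature times the change in entropy. In free energy the barrier of this step reads 69.8 kcal/mol, in electronic energy 73.2 kcal/mol: they differ by the correction, -3.4 kcal/mol. A lone molecule gives up neither its translation nor much of its rotation on the way up, so the entropy term stays small: -0.4 kcal/mol. 110 steps counted for the class: a median correction of -2.1 kcal/mol, four in five between -3.4 kcal/mol and -0.9 kcal/mol; this step's correction lies at the lower end of that range. On a further step of the class take 2.1 kcal/mol off the electronic barrier and keep a margin of 1.3 kcal/mol: that held in at least four of five counted steps. The rule's answer for this step is 71.1 kcal/mol, the calculated barrier 69.8 kcal/mol; they part by 1.3 kcal/mol: inside the margin.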